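`COC(=O)[C:8](C#N)=[N+:6]=[N-:3].CC[C:7](C)=[S:9]`

The ring in which the bonds change is made of five reacting atoms at the saddle point, C8, N6, N3, C7 and S9, and they come from this reaction: `COC(=O)[C:8](C#N)=[N+:6]=[N-:3].CC[C:7](C)=[S:9]>>CC[C@:7]1(C)[N:3]=[N:6][C@:8](C#N)(C(=O)OC)[S:9]1`. As drawn, from left to right, this step is a 1,3-dipolar cycloaddition of a diazo compound to a thiocarbonyl group.

Going through the left side atom by atom, for when I come back to this. The diazo compound is `COC(=O)[C:8](C#N)=[N+:6]=[N-:3]`. Its three reacting atoms run in a chain, C8, N6, N3. C8 is the diazo carbon, N6 is the central nitrogen with the formal plus charge, and N3 is the terminal nitrogen with the formal minus charge. Besides N6, C8 bears two groups: a cyano group and a methyl ester group, the ester attached through its carbonyl carbon. That leaves no hydrogen on C8.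

Its partner is `CC[C:7](C)=[S:9]`, a thioketone with S9 doubly bonded to C7. C7 bears a methyl group and an ethyl group, the ethyl attached through its methylene end, and no hydrogen. S9 is terminal and carries nothing else.

Now the bonds. C8-S9 forms, joining the diazo carbon to sulfur. N3-C7 forms, joining the terminal nitrogen to the thiocarbonyl carbon. Those are the two new bonds, and the pairing as drawn is sulfur on the diazo carbon, nitrogen on the thiocarbonyl carbon. C8-N6 drops to a single bond. S9-C7 drops to a single bond. N6-N3 is drawn as a double bond on both sides of the arrow. The formal charges on N6 and N3 are gone from the drawing of the product.

The product is `CC[C@:7]1(C)[N:3]=[N:6][C@:8](C#N)(C(=O)OC)[S:9]1`, a neutral five-membered ring. Read around, it goes C7, N3, N6, C8, S9 and back to C7, so sulfur sits between the two ring carbons and the two nitrogens are neighbours. The substituents stay where they were: methyl and ethyl on C7, cyano and methyl ester on C8. Each of these two ring carbons now holds four different groups, and both are drawn as stereocentres.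

Energies are electronic, at B3LYP-D3(BJ)/def2-SVP in the gas phase, counted from the complex of the two partners; how far a bond has come means the share made of its change in Wiberg bond order between the path's two ends. 16.7 kcal/mol is the barrier, -9.3 kcal/mol the reaction energy. The saddle point has C8-S9 at 2.44 Å (bond order 0.33) and N3-C7 at 2.08 Å (bond order 0.39). There the two forming bonds have come 37% of their way on the mean; in its class, 49 steps computed alike, the median is 31% and eight of ten lie between 27% and 37%: this step lies at the upper edge of that span, within a point of its end. These steps split at their median reaction energy, -23.1 kcal/mol: the more downhill half has its saddle points at a median of 28%, the other half at 36%: in this class the bonds have come less far at the saddle points of the more downhill steps; this step is of the less downhill half. From class to class: of the 154 classes computed alike, the third whose median reaction energies are the most downhill (-108.0 kcal/mol to -35.0 kcal/mol) has its classes' saddle points at a median of 26%, the middle third 39%, the third at the uphill end (-10.0 kcal/mol to +38.3 kcal/mol) 51%; this step's class, at -23.1 kcal/mol, is of the middle third; for related steps textbooks know this direction, the more downhill the earlier the saddle point, as the Hammond postulate. On a next step of this step's class allow for 6 points to either side of the class's median: eight of ten or more of its steps lie within that; less far the more downhill that next step is. On the same geometries the more reliable ωB97M-V/def2-TZVP gives this step a reaction energy of -16.9 kcal/mol. At ωB97M-V/def2-TZVP the median reaction energy for this step's class would be about -31 kcal/mol in place of -23.1 kcal/mol.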